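At the reactant end of the path the two partners are as drawn. The reaction, with labels on the atoms that take part, is `C/[N:8]=[N+:2](\C)[N-:4]C.c1coc([C:9]#[CH:1])n1>>C[N:8]1[N:2](C)[N:4](C)[C:9](c2ncco2)=[CH:1]1`. The left-hand partner, `C/[N:8]=[N+:2](\C)[N-:4]C`, is a chain of three nitrogens, N8, N2 and N4, with a methyl group on each of them. N8 is joined to N2 by a double bond, N2 carries the formal positive charge, and N4 carries the formal negative charge. The other partner, `[CH:1]#[C:9]c1ncco1`, is a terminal alkyne: C1 bears one hydrogen, and C9 bears a five-membered ring that holds one oxygen and one nitrogen, attached at the ring carbon that stands between those two atoms.

What must change between the two sides? The right-hand structure is `C[N:8]1[CH:1]=[C:9](c2ncco2)[N:4](C)[N:2]1C`, in which N8, N2, N4, C9 and C1 make up a five-membered ring. Two new bonds close it, N8-C1 and N4-C9. N8-N2 drops to a single bond. C1-C9 is a triple bond on the left and a double bond on the right. N2-N4 is drawn as a single bond on both sides. The ring with the oxygen stays on C9, and each nitrogen keeps its methyl group. The step drawn here, read from left to right, is a 1,3-dipolar cycloaddition of an azimine to an alkyne.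

Where on the path does the transition state lie? Two conventions come in here. Energies are given in electronic energy at B3LYP-D3(BJ)/def2-SVP in the gas phase, unless something else is named, and a barrier is counted from the complex of the two partners. The charges are IAO charges and the bond orders are of Wiberg's kind, in the IAO basis. The part of the path to follow is the one in which the bonds change. The transition state comes at 36% of the stretch of the path in which the bonds change, and judged by how far the bond changes have come, the transition state is early. The reacting atoms form a ring of five atoms at this saddle point, and the two distances to read there are N8-C1 and N4-C9. 36% into the stretch of the path in which the bonds change, the electronic energy at B3LYP-D3(BJ)/def2-SVP in the gas phase stands at 19.1 kcal/mol above the complex of the two partners; N8-C1 is 1.90 Å long (bond order 0.47), N4-C9 is 2.52 Å long (0.20).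

How high is the barrier at this saddle point? The calculation finds a 19.1 kcal/mol barrier in electronic energy above the complex of the two partners at B3LYP-D3(BJ)/def2-SVP in the gas phase. Beside it stands a 23.0 kcal/mol barrier in electronic energy above the complex of the two partners at ωB97M-V/def2-TZVP//B3LYP-D3(BJ)/def2-SVP in the gas phase.

Do the two new bonds change together, or one after the other? Along the path N8-C1 changes before N4-C9, and along the path the bonds change in one stage.

Which of them has come further at the transition state? N8-C1 is further along than N4-C9 at the transition state.

At what places on the path is each of them half changed? N8-C1 is half changed at 41% of the stretch of the path in which the bonds change, and N4-C9 is half changed at 66% of that stretch.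

What does the new ring look like on the far side of the barrier? The place to look at next lies at the close of the stretch in which the bonds change. The same two distances are the ones to read there, N8-C1 and N4-C9. 99% into the stretch of the path in which the bonds change, the electronic energy at B3LYP-D3(BJ)/def2-SVP in the gas phase stands at 29.2 kcal/mol below the complex of the two partners; N8-C1 is 1.40 Å long (bond order 1.14), N4-C9 is 1.59 Å long (0.90). The point at 99% of that stretch is not the path's end: its energy stands 20.8 kcal/mol above the minimum at the product end of the path. The step has a reaction energy of -50.0 kcal/mol in electronic energy between the minima at the two ends of the path at B3LYP-D3(BJ)/def2-SVP in the gas phase.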